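In `O=C[C:5]#[N+:3][S-:6].CC[C:8]#[C:7]C(=O)OC>>CC[c:8]1[c:5](C=O)[n:3][s:6][c:7]1C(=O)OC` two bonds have to be made, C5-C8 and S6-C7, and the triple bonds drawn between C5 and N3 and between C8 and C7 have to give way to ring bonds. The step drawn here, read from left to right, is a 1,3-dipolar cycloaddition of a nitrile sulfide to an alkyne. One partner is the nitrile sulfide `O=C[C:5]#[N+:3][S-:6]`. Its reacting chain runs from C5 through N3 to S6: C5 is triply bonded to N3, N3 bears the formal positive charge, and S6, singly bonded to N3, bears the formal negative charge. Beyond these three atoms the molecule holds one group, a formyl group on C5. The other partner is the alkyne `CC[C:8]#[C:7]C(=O)OC`, in which C8 and C7 share the triple bond. Its two ends carry different groups: an ethyl group on C8, attached through its methylene carbon, and a methyl ester group on C7, attached through its carbonyl carbon. The drawn product says which end of the alkyne goes to which end of the nitrile sulfide. C5-C8 forms between the carbon that carries the formyl group and the carbon that carries the ethyl group. S6-C7 forms between the sulfur and the carbon that carries the methyl ester group. N3 takes on no new partner and stays bonded to C5 and to S6. The product `CC[c:8]1[c:5](C=O)[n:3][s:6][c:7]1C(=O)OC` is an isothiazole, with a five-membered ring of three carbons, one nitrogen and one sulfur, and it is drawn with no formal charges. Going round that ring, the atoms run C5, N3, S6, C7, C8 and back to C5. C5-N3 and C8-C7 are ring bonds in this structure, each joining the same two atoms as in the reactants. Three groups stand on the ring, all of them carried over unchanged from the reactants. The formyl group on C5 has N3 as a ring neighbour, and the methyl ester group on C7 has S6 as a ring neighbour. The ethyl group on C8 stands between the formyl group on C5 and the methyl ester group on C7, and the ring atoms N3 and S6 are bonded to each other. A bond's progress is the share made of its change in Wiberg bond order from end to end of the path; the energies, electronic, in the gas phase, at B3LYP-D3(BJ)/def2-SVP, count from the complex of the two partners. 15.3 kcal/mol up to the saddle point, -77.2 kcal/mol from end to end of the path. The saddle point has C5-C8 at 2.49 Å (bond order 0.17) and S6-C7 at 2.68 Å (bond order 0.18). The 205 steps of its class, computed alike, have a median of 18% for how far the two forming bonds have come at the saddle point, and eight of ten lie between 16% and 20%; here it is 15% on the mean: this step lies at the lower edge of that span. Of these steps the half with a reaction energy of -75.4 kcal/mol or under has its saddle points at a median of 17%, the other half at 19%: in this class the bonds have come less far at the saddle points of the more downhill steps; this step is of the more downhill half. Its class beside two others computed alike, in the order of their median reaction energies; each gives that median and the median of how far the bonds have come at the saddle points: this step's class, 205 steps: -75.4 kcal/mol, 18%; a transfer of two hydrogens from an amine borane to a carbonyl group, 97 steps: -15.3 kcal/mol, 38%; a loss of carbon monoxide from a furan-2,3-dione to an alpha-oxoketene, 158 steps: +18.8 kcal/mol, 69%. On the same geometries the more reliable ωB97M-V/def2-TZVP gives this step a reaction energy of -86.8 kcal/mol. At ωB97M-V/def2-TZVP the median reaction energy for this step's class would be about -83 kcal/mol in place of -75.4 kcal/mol.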